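Two halogens mark the chain drawn in `F/[CH:7]=[CH:4]/[CH:5]=[C:8](/Cl)[CH3:2]>>F[CH2:7]/[CH:4]=[CH:5]\[C:8](Cl)=[CH2:2]`. Fluorine sits on C7, at one end of the reacting system, and chlorine sits on C8, the neighbour of the methyl carbon C2 at the other end. C7 carries one hydrogen besides the fluorine; C2 carries three, and H2 is one of them. C4 and C5 stand between C7 and C8 and carry one hydrogen each.

Reading across the arrow, H2-C2 breaks and H2-C7 forms. C2-C8 rises to a double bond and C5-C4 rises to a double bond, while C8-C5 drops to a single bond and C4-C7 drops to a single bond.

As drawn, from left to right, this step is a [1,5]-sigmatropic hydrogen shift.

The saddle point and the minima on both sides were optimised at B3LYP-D3(BJ)/def2-SVP, and every other level here is a single point on those geometries. How high is the barrier for carrying H2 from C2 to C7? How far does that number differ from level to level? What part does the dispersion term play? The setting, unless another is named: electronic energy, B3LYP-D3(BJ)/def2-SVP, the gas phase, with a barrier measured from the reactant at its lowest located minimum.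

The shifts come ahead of the barriers, one functional after another and, within a functional, one basis set after another. The first shift belongs to the geometry's own functional on a different basis set. From B3LYP-D3(BJ)/def2-SVP to B3LYP/6-31G(d)//B3LYP-D3(BJ)/def2-SVP the barrier, counted from the reactant at its lowest located minimum, rises by 2.4 kcal/mol (this shift includes the effect of dropping the dispersion correction); both barriers are in electronic energy in the gas phase. What does the dispersion term contribute at the geometry's own level? At B3LYP-D3(BJ)/def2-SVP, in electronic energy, the D3(BJ) dispersion term lowers the barrier, counted from the reactant at its lowest located minimum, by 1.2 kcal/mol. A second functional comes next, on the basis set of the geometry. From B3LYP-D3(BJ)/def2-SVP to PBE0-D3(BJ)/def2-SVP//B3LYP-D3(BJ)/def2-SVP the barrier, counted from the reactant at its lowest located minimum, falls by 1.1 kcal/mol; both barriers are in electronic energy in the gas phase. A third functional stands on that basis set as well. From B3LYP-D3(BJ)/def2-SVP to ωB97X-D/def2-SVP//B3LYP-D3(BJ)/def2-SVP the barrier, counted from the reactant at its lowest located minimum, rises by 1.9 kcal/mol; both barriers are in electronic energy in the gas phase. That third functional on a further basis set remains to be taken. From B3LYP-D3(BJ)/def2-SVP to ωB97X-D/def2-TZVP//B3LYP-D3(BJ)/def2-SVP the barrier, counted from the reactant at its lowest located minimum, rises by 2.5 kcal/mol; both barriers are in electronic energy in the gas phase.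

Each of these is a shift. What are the barriers themselves, in the same order of levels? Beginning with the geometry's own level, the barrier in electronic energy above the reactant at its lowest located minimum in the gas phase, always with the saddle point and the minima on both sides as optimised at B3LYP-D3(BJ)/def2-SVP, comes to 37.8 kcal/mol at B3LYP-D3(BJ)/def2-SVP, 40.2 kcal/mol at B3LYP/6-31G(d), 39.0 kcal/mol at B3LYP/def2-SVP, 36.7 kcal/mol at PBE0-D3(BJ)/def2-SVP, 39.7 kcal/mol at ωB97X-D/def2-SVP and 40.3 kcal/mol at ωB97X-D/def2-TZVP.

Now the other end of the step: how far apart do the reactant and the product lie? For the geometry's own level, the calculation arrives at a reaction energy that comes to 7.5 kcal/mol between the reactant and the product, each at its lowest located minimum, in electronic energy at B3LYP-D3(BJ)/def2-SVP in the gas phase. Next in the order stand a reaction energy that comes to 9.2 kcal/mol between the reactant and the product, each at its lowest located minimum, in electronic energy at B3LYP/6-31G(d)//B3LYP-D3(BJ)/def2-SVP in the gas phase and a reaction energy that comes to 8.2 kcal/mol between the reactant and the product, each at its lowest located minimum, in electronic energy at B3LYP/def2-SVP//B3LYP-D3(BJ)/def2-SVP in the gas phase. The second functional contributes a reaction energy that comes to 8.4 kcal/mol between the reactant and the product, each at its lowest located minimum, in electronic energy at PBE0-D3(BJ)/def2-SVP//B3LYP-D3(BJ)/def2-SVP in the gas phase. The third functional comes with a reaction energy that comes to 7.9 kcal/mol between the reactant and the product, each at its lowest located minimum, in electronic energy at ωB97X-D/def2-SVP//B3LYP-D3(BJ)/def2-SVP in the gas phase and a reaction energy that comes to 7.6 kcal/mol between the reactant and the product, each at its lowest located minimum, in electronic energy at ωB97X-D/def2-TZVP//B3LYP-D3(BJ)/def2-SVP in the gas phase.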